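`O[CH2:3][CH3:7].CC=[C:1]=[NH:8]`

Start with the groups: ethanol carries its hydroxyl group on C3, and C7, next door, is the methyl carbon with its three hydrogens. The partner is a ketenimine: C1 is the central carbon of a carbon-carbon-nitrogen chain with two double bonds, N8 at one end bearing one hydrogen, and at the other end a carbon bearing a methyl group and a hydrogen. Drawn out: `O[CH2:3][CH3:7].CC=[C:1]=[NH:8]>>O[CH:3]=[CH2:7].C/C=[CH:1]/[NH2:8]`. A carbon-hydrogen bond forms, a hydrogen-nitrogen bond forms, two carbon-hydrogen bonds break, a carbon-carbon single bond becomes a double bond and a carbon-nitrogen double bond becomes a single bond: this pattern the step shares with the other members of its class, steps that start from two molecules, all from a public data set, all recomputed alike. In the steps of one class the same bonds change and the same ones share an atom; the members have at most 9 non-hydrogen atoms.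

Ethanol gives up one hydrogen from each of its two carbons, H3 from C3 and H7 from C7. C3-H3 breaks and C1-H3 forms, which puts H3 on the central carbon of the partner. C7-H7 breaks and N8-H7 forms, which puts H7 on the nitrogen. C3-C7 rises to a double bond and C1-N8 drops to a single bond. At the saddle point the reacting atoms form a ring of six atoms: C3, H3, C1, N8, H7 and C7. New in the products: ethanol has become vinyl alcohol, with C3 bearing the hydroxyl group and one hydrogen; the partner has become an amine in which C1 bears the former H3, N8 is an amino group with two hydrogens, and the methyl and amino groups stand trans across the carbon-carbon double bond.

Counted from the separated molecules: electronic energies, gas phase, geometries from B3LYP-D3(BJ)/def2-SVP throughout. +11.2 kcal/mol: by so much this step's barrier moves from B3LYP-D3(BJ)/def2-SVP, 39.7 kcal/mol, to ωB97M-V/def2-TZVP, 50.9 kcal/mol. Of its class 54 steps are computed alike: for them that move has a median of +9.5 kcal/mol, and eight of ten lie between +8.4 kcal/mol and +11.5 kcal/mol: this step lies inside that span. Take the barrier at B3LYP-D3(BJ)/def2-SVP of a next step computed alike and add the median of its class; the barrier at ωB97M-V/def2-TZVP should lie within 2.0 kcal/mol of that: in the class itself that held for eight of ten or more of the steps. If nothing is added, this step's barrier at B3LYP-D3(BJ)/def2-SVP is 11.2 kcal/mol off the one at ωB97M-V/def2-TZVP; adding the median gives 49.2 kcal/mol and leaves 1.7 kcal/mol: within the allowance. This step is itself among the 54 steps counted.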